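On the board we have `F/[CH:1]=[CH:8]/[CH:3]=[CH2:6]` and `c1cc(C[CH:2]=[O:5])ccn1`. Let us read them slowly. In the first molecule, fluorine sits on C1, at one end of the diene, and C6 at the other end is a bare methylene. C1-C8 and C3-C6 are the double bonds, joined through C3-C8. In the second molecule, C2 is the carbonyl carbon, double-bonded to O5, and it carries one hydrogen and a methylene that links it to a pyridine ring.

Each end of the diene can meet each end of the carbonyl, and that gives us the fork. On the meta paths C6-C2 forms and C1-O5 forms, leaving C1 with both the fluorine and the ring oxygen. The endo path leads to `F[C@@H:1]1[CH:8]=[CH:3][CH2:6][C@H:2](Cc2ccncc2)[O:5]1` and the exo path to `F[C@H:1]1[CH:8]=[CH:3][CH2:6][C@H:2](Cc2ccncc2)[O:5]1`. On the ortho paths C1-C2 forms and C6-O5 forms, which puts the fluorine-bearing carbon next to the carbon with the arm. The exo path leads to `F[C@H]1C=CCO[C@@H]1Cc1ccncc1` and the endo path to `F[C@H]1C=CCO[C@H]1Cc1ccncc1`. In all four, the reacting atoms form a ring of six atoms at the transition state.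

What would we guess from the drawings alone? The forecaster reasoned that fluorine on C1 would push electron density onto the far terminus C6. It reasoned that C2 would be the electrophilic end of the carbonyl and that O5 would be the nucleophilic end. The forecaster expected that C6 bonding to C2 and O5 bonding to C1 would be the best match. It argued that the ortho arrangement would force the poorer terminus onto C2, so both ortho paths should lie clearly higher. The forecaster judged that a lone carbonyl would offer weak overlap in the endo shape. It expected that the pyridylmethyl arm would cost some repulsion there, and it expected that exo would edge out endo in both families. The forecaster expected that the barriers would rise from exo meta through endo meta and exo ortho to endo ortho.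

A word on energies: unless something else is named, an energy here is an electronic energy at ωB97M-V/def2-TZVP on geometries from B3LYP-D3(BJ)/def2-SVP in the gas phase and a barrier is counted from the separated molecules. The blind forecast that the barriers would rise in the order the exo meta path, the endo meta path, the exo ortho path and the endo ortho path holds as far as the calculation tells them apart: in rising order of the barrier in electronic energy above the separated molecules at ωB97M-V/def2-TZVP//B3LYP-D3(BJ)/def2-SVP in the gas phase: the endo meta path, 19.8 kcal/mol, and the exo meta path, 20.5 kcal/mol, about the same; the endo ortho path, 23.9 kcal/mol, and the exo ortho path, 24.5 kcal/mol, about the same.

Now we walk each path up to its transition state. The bond orders are of Wiberg's kind, in the IAO basis and the charges are IAO charges, at B3LYP-D3(BJ)/def2-SVP. We start with the endo meta path. C6-C2 has covered 49% of the way to its product bond order at the transition state of the endo meta path, and C1-O5 has covered 28% of the way to its product bond order. Setting those two bonds side by side, C6-C2 is further along than C1-O5 at the transition state of the endo meta path, and the transition state of the endo meta path is early.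

Its exo sibling comes next. C6-C2 has covered 47% of the way to its product bond order at the transition state of the exo meta path, and C1-O5 has covered 30% of the way to its product bond order. Here too, C6-C2 is further along than C1-O5 at the transition state of the exo meta path, and the transition state of the exo meta path is early.

Over on the ortho side, we look at the other pair of new bonds. C1-C2 has covered 46% of the way to its product bond order at the transition state of the exo ortho path, and C6-O5 has covered 36% of the way to its product bond order. For this path, the transition state of the exo ortho path is central. On the endo side of the same family, C1-C2 has covered 47% of the way to its product bond order at the transition state of the endo ortho path, and C6-O5 has covered 36% of the way to its product bond order. There, the transition state of the endo ortho path is central.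

Back to the two meta barriers. The barrier in electronic energy above the separated molecules at ωB97M-V/def2-TZVP//B3LYP-D3(BJ)/def2-SVP in the gas phase of the endo meta path and that of the exo meta path lie 0.7 kcal/mol apart, which counts as about the same. The endo meta path and the exo meta path lie too close to name a winner. Across the fork, the barrier in electronic energy above the separated molecules at ωB97M-V/def2-TZVP//B3LYP-D3(BJ)/def2-SVP in the gas phase of the endo meta path lies 4.1 kcal/mol below that of the endo ortho path. Beside the exo ortho path, the barrier in electronic energy above the separated molecules at ωB97M-V/def2-TZVP//B3LYP-D3(BJ)/def2-SVP in the gas phase of the endo meta path lies 4.7 kcal/mol below that of the exo ortho path.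

What else differs among the four transition states? Take the carbon termini of the diene in one path from each family. The endo meta path has a charge of -0.30 e on C6 at the transition state of the endo meta path and a charge of 0.29 e on C1. The endo ortho path has a charge of 0.13 e on C1 at the transition state of the endo ortho path and a charge of -0.13 e on C6.

Now take O5 on all four. In the meta pair we find a charge of -0.48 e on O5 at the transition state of the endo meta path and a charge of -0.47 e on O5 at the transition state of the exo meta path. The ortho pair has a charge of -0.44 e on O5 at the transition state of the exo ortho path and a charge of -0.45 e on O5 at the transition state of the endo ortho path.

Does the charge on O5 go along with the barrier here?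

Among the four paths, in every pair that differs in both, the lower barrier in electronic energy above the separated molecules at ωB97M-V/def2-TZVP//B3LYP-D3(BJ)/def2-SVP in the gas phase goes with the more negative charge on O5 at the transition state; in one further pair the barrier differs though that charge does not.

Now the reaction energies. In rising order of the reaction energy in electronic energy between the separate, relaxed molecules of the two sides at ωB97M-V/def2-TZVP//B3LYP-D3(BJ)/def2-SVP in the gas phase: the exo meta path, -38.2 kcal/mol; the endo meta path, -36.1 kcal/mol; the exo ortho path, -30.1 kcal/mol, and the endo ortho path, -30.0 kcal/mol, about the same.

Does the reaction energy go along with the barrier here?

Among the four paths, in every pair that differs in both, the lower barrier in electronic energy above the separated molecules at ωB97M-V/def2-TZVP//B3LYP-D3(BJ)/def2-SVP in the gas phase goes with the lower reaction energy between the separate, relaxed molecules of the two sides.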